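I begin where the forecaster began, with a first look at the structures. The reaction as drawn: `c1(-c2ncc[nH]2)[n:9][cH:1][c:4](cc1)NC(c1c(ccc(NC(=O)c2ccc(cc2)Cl)c1)Cl)=O.[CH3:3]>>[CH3:3][C@@H:1]1[N:9]=C(c2ncc[nH]2)C=C[C:4]1NC(c1cc(ccc1Cl)NC(=O)c1ccc(cc1)Cl)=O`. As drawn, the step is an addition of a small carbon radical to a ring carbon of a six-membered aromatic ring. C3 is the methyl carbon. C1 is the ring carbon with a hydrogen, and it is bonded to N9 and C4. C1-C3 forms.

The forecaster thought of C1 at once. It reasoned that attack there would make that centre saturated. The forecaster pictured the unpaired electron spread over C4 and N9 in the adduct. It expected an early transition state because the new carbon-carbon bond should more than repay the lost aromatic ring.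

Next came the height of the barrier. The forecaster argued that a carbon beside the ring nitrogen should be somewhat more receptive than a benzene carbon, because that nitrogen could carry spin in the adduct. The forecaster reasoned that the amide nitrogen on C4 should lower the barrier slightly through its lone pair. The forecaster thought the imidazolyl group should offer less direct delocalisation, but it reasoned that the group should still make the ring more electron-poor. The methyl radical was thought to be nearly neutral in polarity, so polar effects should be small. It judged C1 open to attack because that carbon carried only hydrogen. It expected weak dispersion contact with the ring to help a little. It concluded that these effects should yield one figure for the barrier. It expected a long forming C1-C3 bond at that early transition state.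

I commit to those two items and turn to the calculation. I need an energy now. Gas-phase electronic energy is meant, measured from the separated molecules. The origin of coordinates and energies is OrbMol v2 (a neural network potential).

I take the height at once. The computation shows a barrier of 6.9 kcal/mol. The blind guess of 7.0 kcal/mol for the barrier turned out 0.1 kcal/mol too high. The path was followed from a single starting conformer.

I compare the two sides next. For them I write down a reaction energy of -21.2 kcal/mol, between the separate, relaxed molecules of both sides.

Now the geometry. I take the two ring bonds at C1. I note C4-C1 at 1.39 Å at the path's reactant end and N9-C1 at 1.32 Å at the start of the path. Beside them I set C4-C1 at 1.42 Å at the saddle and N9-C1 at 1.35 Å in the transition state. Then I note C4-C1 at 1.50 Å at the path's product end and N9-C1 at 1.45 Å at the end of the path.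

One bond remains, the new one. The product has C1-C3 of length 1.54 Å at the product end. The saddle point has a C1-C3 distance of 2.19 Å in the transition structure. The guess of 2.28 Å for C1-C3 lay 0.09 Å too long. The potential imitates ωB97M-V with def2-TZVPD. One shift fitted to DFT on like steps raised the energy of the separated reactants by four tenths of a kcal/mol.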